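What could the forecaster see? It saw the drawn structures and the two bonds marked to change. It saw no number of the calculation. The step as drawn is `c1(ccc(cc1)S(=O)(c1c(cn2c1cccc2)C1CC1)=O)OCCC[N:9](C(C)(C)C)CCC[CH2:3][Br:8]>>c1c(OCCC[N+:9]2(C(C)(C)C)CCC[CH2:3]2)ccc(c1)S(c1c(C2CC2)cn2ccccc12)(=O)=O.[Br-:8]`. What happens here is a displacement of bromide by an amine of the same chain, which closes a ring. In the reactant N9 bears a tert-butyl group, a three-carbon chain running to an aryl ether oxygen, and a four-carbon chain ending at C3, which carries Br8. The cationic product holds a five-membered ring, and the other product is bromide. N9-C3 forms and C3-Br8 breaks.

What has to be known about this step? The height of its barrier comes first, and the forecaster had to reason toward it from the structures alone. The forecaster reasoned that a neutral molecule becomes an ion pair here, and it argued that the gas phase offers nothing to stabilise the developing charges. Bromide should be a good leaving group, and the primary carbon should be open to attack. The three alkyl groups should make the nitrogen a fairly strong donor. The tether was thought to keep the nitrogen-carbon-bromine angle short of linear, and the tert-butyl group was mistakenly thought to resist the flattening of the nitrogen pyramid; in fact a bulky group favours flattening, and the nitrogen becomes tetrahedral as it is alkylated. On the forecaster's reasoning, each of these two features should add a little to the barrier.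

The two distances at the transition state also need an estimate. The forecaster reasoned that charge separation is poorly rewarded in the gas phase, and it concluded that the carbon-bromine bond should be strongly stretched. It expected the forming nitrogen-carbon bond to be fairly short, and it thought that the tether and the groups around nitrogen should keep that bond from being shorter.

What can test these estimates? The source of energies and coordinates is OrbMol v2 (a neural network potential). Barriers start from the path's first minimum, as gas-phase electronic energy.

How high is the climb? This step has a barrier of 25.1 kcal/mol. The blind forecast of 24.0 kcal/mol for the barrier turned out 1.1 kcal/mol too low. And what is the balance of the whole step? Its balance is a -1.0 kcal/mol reaction energy, from start to end of the path, with the products together as an ion pair. The path was followed from a single initial conformer.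

What of N9-C3, the bond that forms? GFN2-xTB yielded the bond orders, of Wiberg's kind. The optimised transition state shows an N9-C3 separation of 2.04 Å at the saddle. The guess of 2.05 Å for N9-C3 ended up 0.01 Å too long. That structure also carries a bond order of 0.34 for N9-C3. The computed product has N9-C3 measuring 1.53 Å at the product end.

What of C3-Br8, the bond that breaks? The computed reactant has C3-Br8 measuring 1.95 Å at the path's start. The transition state carries a bond order of 0.53 for C3-Br8 at the saddle point and a C3-Br8 distance of 2.52 Å at the saddle point. The guess of 2.58 Å for C3-Br8 was 0.06 Å too long. The potential was fitted to ωB97M-V with def2-TZVPD.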